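`[F:2][C:5][F:3].N#Cc1cccc([C:1]#[C:4]c2ccccc2)c1`

C5-C1 and C5-C4 have to be made, and the link between C1 and C4 is triple on the left and double on the right: `[F:2][C:5][F:3].N#Cc1cccc([C:1]#[C:4]c2ccccc2)c1>>N#Cc1cccc([C:1]2=[C:4](c3ccccc3)[C@@:5]2([F:2])[F:3])c1`. As drawn, from left to right, this step is an addition of a singlet carbene to an alkyne (a cyclopropene forms).

What are the two molecules on the left? One is `[F:2][C:5][F:3]`: a neutral carbon, C5, with two neighbours, the fluorine atoms F2 and F3. The other is `N#Cc1cccc([C:1]#[C:4]c2ccccc2)c1`, an alkyne with C1 and C4 as its two alkyne carbons. C1 carries a phenyl ring with a cyano group meta to the alkyne, and C4 carries a plain phenyl ring. Each alkyne carbon has two neighbours here.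

What is the molecule on the right? It is `N#Cc1cccc(C2=C(c3ccccc3)C2(F)F)c1`, a single neutral molecule that holds every atom of the two on the left. Nothing is lost as a by-product, and no formal charge appears on either side.

What do the new bonds build? They close a three-membered ring of C1, C4 and C5. In this ring, C5 is joined to each of C1 and C4 by a single bond.

What sits at each ring atom? C5 now has four neighbours: C1, C4, F2 and F3. C1 has three neighbours: C4, C5 and the cyano-bearing phenyl ring. C4 also has three: C1, C5 and the plain phenyl ring. Neither ring carbon of the double bond bears a hydrogen atom.

By reaction energy is meant the difference between the separate, relaxed molecules of the two sides; both levels are run on one set of geometries, from B3LYP-D3(BJ)/def2-SVP; all energies are electronic energies in the gas phase. This step's reaction energy reads -52.6 kcal/mol at B3LYP/def2-SVP and -57.2 kcal/mol at B3LYP-D3(BJ)/def2-SVP, a shift of -4.6 kcal/mol. Among the 239 steps counted for this class, the shift has a median of -4.7 kcal/mol, eight of ten from -7.8 kcal/mol to -3.3 kcal/mol; this step, one of those counted, lies inside that span. Given a further step of the class, the estimate of the reaction energy at B3LYP-D3(BJ)/def2-SVP is the value at B3LYP/def2-SVP less 4.7 kcal/mol; the margin is 3.1 kcal/mol, as far as that span reaches from the median; the margin is on the shift between the two levels alone, not on how accurate either level is. This step by the rule: -52.6 kcal/mol less 4.7 kcal/mol comes to -57.3 kcal/mol, against -57.2 kcal/mol at B3LYP-D3(BJ)/def2-SVP; 0.1 kcal/mol apart, inside the margin.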